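We have a four-membered ring on the board, with a carbonyl group and one carbon-carbon double bond in it. With labels it reads `C[C:5]1=[CH:4][C:6](=O)[C@@:2]1(C)c1ccncc1`. The carbonyl carbon is C6, and its neighbour on one side is C4, which carries a single hydrogen. C5, the other alkene carbon, carries a methyl group. C2 is the quaternary carbon: it sits between C5 and C6 and bears a methyl group and a pyridyl group.

Both paths make the same changes. C6-C2 breaks. C4-C5 drops to a single bond. C5-C2 rises to a double bond, and C6-C4 rises to a double bond as well. The ring is gone, and a ketene arm stands on C5. What tells the two paths apart is the arrangement around the new C5-C2 double bond. On the Z-alkene path we write `C[C:5]1=[CH:4][C:6](=O)[C@@:2]1(C)c1ccncc1>>C/[C:5]([CH:4]=[C:6]=O)=[C:2](\C)c1ccncc1`, and the pyridyl group on C2 ends on the same side as the ketene arm. On the E-alkene path we write `C[C:5]1=[CH:4][C:6](=O)[C@:2]1(C)c1ccncc1>>C/[C:5]([CH:4]=[C:6]=O)=[C:2](/C)c1ccncc1`, and the pyridyl group ends on the opposite side, with the methyl group of C2 on the side of the arm. The reactants drawn for the two paths are mirror images, but either enantiomer can take either path.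

What should we look for from the structures alone? The forecaster pictured the two groups on C2 turning in opposite senses. It reasoned that the pyridyl group would turn inward on the Z-alkene path and outward on the E-alkene path. The forecaster thought that electronic effects would decide the matter. It reasoned that an inward ring could interact with the breaking C6-C2 bond through a low-lying pi orbital. The forecaster argued that the pyridyl ring would act as a pi acceptor and that the carbonyl group would strengthen this effect. It reasoned that a methyl group would lean mildly toward the outward sense. The forecaster expected that both effects would point to the Z-alkene path and that this path would have the lower barrier.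

One convention goes on the board: unless something else is named, an energy here is an electronic energy at ωB97M-V/def2-TZVP on geometries from B3LYP-D3(BJ)/def2-SVP in the gas phase, and a barrier is counted from the minimum at the reactant end of the path. The blind forecast that the Z-alkene path would have the lower barrier does not hold: the barrier in electronic energy above the minimum at the reactant end of the path at ωB97M-V/def2-TZVP//B3LYP-D3(BJ)/def2-SVP in the gas phase on the E-alkene path, 29.4 kcal/mol, and that on the Z-alkene path, 28.7 kcal/mol, are about the same.

Both barriers now stand on the board, and we turn to the structures at the top of each path. A note for the board: bond orders are Wiberg bond orders in the IAO basis, at B3LYP-D3(BJ)/def2-SVP. We take the bond that must break, C6-C2, and hold the two saddle points side by side. The two paths are about the same in the C6-C2 distance and the share of its change in bond order that C6-C2 has made, all at the transition state. And where does each saddle point stand between reactant and product? The transition state is late in both paths.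

Next come the two ends of each path. The reaction energy in electronic energy between the minima at the two ends of the path at ωB97M-V/def2-TZVP//B3LYP-D3(BJ)/def2-SVP in the gas phase on the E-alkene path, 2.2 kcal/mol, and that on the Z-alkene path, 2.4 kcal/mol, are about the same.

Back at the saddle points, we set the two paths against each other: the barrier in electronic energy above the minimum at the reactant end of the path at ωB97M-V/def2-TZVP//B3LYP-D3(BJ)/def2-SVP in the gas phase of the Z-alkene path and that of the E-alkene path lie 0.7 kcal/mol apart, which counts as about the same. The Z-alkene path and the E-alkene path lie too close to name a winner.

One more pair of numbers goes up, from the method that gave the geometries. The Z-alkene path has a barrier of 24.6 kcal/mol in electronic energy above the minimum at the reactant end of the path at B3LYP-D3(BJ)/def2-SVP in the gas phase on the Z-alkene path. The E-alkene path has a barrier of 24.7 kcal/mol in electronic energy above the minimum at the reactant end of the path at B3LYP-D3(BJ)/def2-SVP in the gas phase on the E-alkene path.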